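`C[C@]1(C=O)[NH:5][CH2:9]1`

A: Two bonds carry this step. C9-H9 breaks and N5-H9 forms. H9 leaves the ring carbon C9 and ends on the ring nitrogen N5 next to it.

B: Show me the two ends.

A: The reactant is `C[C@]1(C=O)[NH:5][CH2:9]1`, a three-membered ring of one nitrogen and two carbons. One ring carbon bears a methyl group and an aldehyde group. The other ring carbon is C9, a methylene. The product is `C[C@]1(C=O)[NH2+:5][CH-:9]1`.

B: So the ring skeleton stays as drawn, and the formal charges are new. N5 holds two hydrogens and a positive charge, C9 holds one hydrogen and a negative charge. The two charged atoms are direct neighbours.

A: Yes, and the methyl and aldehyde groups are drawn the same on both sides.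

B: Where do the geometries come from?

A: The saddle point and the minima on both sides were optimised at B3LYP-D3(BJ)/def2-SVP. Every other level is a single point on those structures.

B: Then my questions are these. How high is the barrier for moving H9 from C9 to N5? What does each of the other levels say for the same saddle point? And what does the product cost against the reactant?

A: A convention comes before any number: unless something else is named, an energy here is an electronic energy at B3LYP-D3(BJ)/def2-SVP in the gas phase, and a barrier is counted from the minimum at the reactant end of the path.

B: Good. Start with the geometry's own level.

A: There the calculation finds a 68.3 kcal/mol barrier in electronic energy above the minimum at the reactant end of the path at B3LYP-D3(BJ)/def2-SVP in the gas phase.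

B: And the same functional with the dispersion term left out?

A: That single point yields a 68.6 kcal/mol barrier in electronic energy above the minimum at the reactant end of the path at B3LYP/def2-SVP//B3LYP-D3(BJ)/def2-SVP in the gas phase.

B: Next in the list of names?

A: For the same hydrogen transfer we have a 69.3 kcal/mol barrier in electronic energy above the minimum at the reactant end of the path at M06-2X/def2-TZVP//B3LYP-D3(BJ)/def2-SVP in the gas phase.

B: And the fourth level?

A: The result is a 67.2 kcal/mol barrier in electronic energy above the minimum at the reactant end of the path at ωB97M-V/def2-TZVP//B3LYP-D3(BJ)/def2-SVP in the gas phase.

B: Now the reaction energies, in the same order.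

A: The charged product comes with a 49.7 kcal/mol reaction energy in electronic energy between the minima at the two ends of the path at B3LYP-D3(BJ)/def2-SVP in the gas phase. With the dispersion term removed it is a 50.2 kcal/mol reaction energy in electronic energy between the minima at the two ends of the path at B3LYP/def2-SVP//B3LYP-D3(BJ)/def2-SVP in the gas phase.

B: And the two remaining levels?

A: One has a 49.8 kcal/mol reaction energy in electronic energy between the minima at the two ends of the path at M06-2X/def2-TZVP//B3LYP-D3(BJ)/def2-SVP in the gas phase. The other has a 49.0 kcal/mol reaction energy in electronic energy between the minima at the two ends of the path at ωB97M-V/def2-TZVP//B3LYP-D3(BJ)/def2-SVP in the gas phase.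

B: What does the dispersion term do to the barrier?

A: At B3LYP-D3(BJ)/def2-SVP, in electronic energy, the D3(BJ) dispersion term moves the barrier, counted from the minimum at the reactant end of the path, by 0.3 kcal/mol, which counts as about the same.

B: And the shift against the geometry's own level for the fourth level?

A: In electronic energy in the gas phase, the change from B3LYP-D3(BJ)/def2-SVP to ωB97M-V/def2-TZVP//B3LYP-D3(BJ)/def2-SVP lowers the barrier, counted from the minimum at the reactant end of the path, by 1.1 kcal/mol.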